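Start with the groups on and next to the reacting atoms, and read them off this drawing: `CC[C:8](=[O:7])/[C:1](Cl)=[C:6](/C)[O:9][Si:2](C)(C)C>>CC/[C:8]([O:7][Si:2](C)(C)C)=[C:1](\Cl)[C:6](C)=[O:9]`. What do you find on the left? A trimethylsilyl group sits on O9, and O9 sits on C6, which also carries a methyl group. C6 is double-bonded to C1, and C1 bears a chlorine atom. C1 is joined by a single bond to C8, the carbonyl carbon of a ketone, which carries an ethyl group and the doubly bonded O7. As drawn, from left to right, this step is a 1,5-shift of a silyl group between the two oxygens of a silyl enol ether of a 1,3-dicarbonyl compound. Which bonds change, and between which atoms? Si2 passes from O9 to O7: O9-Si2 breaks and O7-Si2 forms. And what happens along the atoms between the two oxygens? C6-O9 rises to a double bond, C1-C6 drops to a single bond, C8-C1 rises to a double bond, and O7-C8 drops to a single bond. What you reach on the right is `CC/[C:8]([O:7][Si:2](C)(C)C)=[C:1](\Cl)[C:6](C)=[O:9]`, with a ketone at C6 and a silyl enol ether at O7. Nothing was optimised in a solvent model: the gas-phase geometries are kept, and the energy in such a model is computed on them as they are; barriers are heights above the reactant at its lowest located minimum; the barriers told here are electronic energies, all at B3LYP-D3(BJ)/def2-SVP. For this step a barrier of 10.1 kcal/mol in a conductor-like polarizable continuum model of acetonitrile stands beside one of 9.8 kcal/mol in the SMD (solvation model based on density) continuum model of acetonitrile: a change of -0.3 kcal/mol. Taking the 171 counted steps of the class together, the shift of the barrier has -0.2 kcal/mol as its median and -0.3 kcal/mol to -0.2 kcal/mol as the span of eight in ten; this step, itself counted, lies at the lower edge of that span. For a further step that belongs to this class, the class's rule gives that step's barrier in the SMD model of acetonitrile as the one in the conductor-like model of acetonitrile less 0.2 kcal/mol; the margin on that is 0.1 kcal/mol, the farthest that the span runs from its median; the margin takes up the spread of the shift: how near a continuum model comes to a real solvent is another matter. This step's barrier by the rule is 10.1 kcal/mol less 0.2 kcal/mol, which is 9.9 kcal/mol; in the SMD model of acetonitrile the calculation finds 9.8 kcal/mol; the two lie 0.1 kcal/mol apart, inside the margin; with nothing taken off the gap would be 0.3 kcal/mol.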